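Here is today's step on the board: `C(C(NCc1ccccc1)=O)[N:7]([C@H]1[C@H](CO)[C@@H](O)[C@@H](c2ccccc2)C=C1)CCC[CH2:9][Br:5]>>[C@H]1([C@H]([C@H](C=C[C@H]1[N+:7]1(CC(=O)NCc2ccccc2)[CH2:9]CCC1)c1ccccc1)O)CO.[Br-:5]`. The forecaster reasoned that two neutral centres would become a separated cation and anion. As drawn, the step is a ring closure in which an amine drives out bromide from its own chain.

What can you read off the drawing? On the left, N7 carries three carbon groups: a methylene next to the amide carbonyl, a carbon of the six-membered ring, and a chain of four carbons that ends in C9. C9 carries Br5. On the right, N7 bears a positive charge and bromide stands apart as an anion. So N7-C9 forms and C9-Br5 breaks.

What would you pay for that, knowing only the structures? The forecaster expected the separation to cost energy with nothing around the molecule to carry the charge. Several things should ease it. Bromide should be a good leaving group, and C9 should be open to attack as a primary carbon. The forecaster reasoned that the tether would ease the approach. It thought the groups on N7 might reduce its power as a nucleophile. The forecaster argued that the hydroxyl groups and the amide hydrogen could reach the departing bromide. Contacts of that sort in the reactant might be partly lost, though. The forecaster judged that these effects would balance at a single figure for the barrier. For the transition state, the forecaster expected C9-Br5 to be strongly stretched, with substantial ionic character. It expected N7-C9 to be fairly advanced.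

Now open the calculation. Barriers count from the minimum on the reactant side, as gas-phase electronic energy, unless said otherwise. The geometries and energies were produced by a neural network potential, OrbMol v2.

How high is the step? The computation gives a barrier of 28.4 kcal/mol. The blind forecast of 23.0 kcal/mol for the barrier turned out 5.4 kcal/mol too low. The overall step comes with a reaction energy of -6.2 kcal/mol, from one end of the path to the other, where the products remain together as an ion pair. A single starting conformer lies behind the barrier.

Now look at the two changing bonds. GFN2-xTB provided the Wiberg bond orders. The saddle point carries N7-C9 with a bond order of 0.29 in the transition structure and C9-Br5 with a bond order of 0.56.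

What about the distances? Take the carbon-bromine bond: the optimised structures give C9-Br5 of length 1.96 Å at the reactant end and C9-Br5 at 2.50 Å at the saddle point. The forecast of 2.55 Å for C9-Br5 proved 0.05 Å too long. Then take the nitrogen-carbon bond, where you find N7-C9 at 1.53 Å in the path's last minimum and N7-C9 at 2.11 Å in the transition state. The forecast of 2.00 Å for N7-C9 was 0.11 Å too short. The potential stands in for ωB97M-V in def2-TZVPD.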